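In `C[C:1](C)=[N+:4]=[N-:3].C[C:7]#[C:2]c1ccoc1>>C[C:1]1(C)[N:4]=[N:3][C:7](C)=[C:2]1c1ccoc1`, two new bonds have to be made: C1-C2 and N3-C7. Each one joins an end of the diazo unit to a carbon of the alkyne. C1 bears two methyl groups, C7 bears one methyl group, and C2 bears the furan ring. C1-N4, double on the left, drops to a single bond. C2-C7 is a triple bond on the left and a double bond on the right. A ring of five atoms closes, made up of C1, N4, N3, C7 and C2. As drawn, from left to right, this step is a 1,3-dipolar cycloaddition of a diazo compound to an alkyne.

What has to be known before anyone quotes a barrier for this step? Which kind of energy is meant, counted from where, and at what level? And does the figure stay put once the kind of energy changes?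

Take the convention first: the level is ωB97M-V/def2-TZVP//B3LYP-D3(BJ)/def2-SVP in the gas phase, the energies are given in electronic energy and a barrier is counted from the separated molecules, unless something else is named. On that footing the saddle point stands at a 13.6 kcal/mol barrier in electronic energy above the separated molecules at ωB97M-V/def2-TZVP//B3LYP-D3(BJ)/def2-SVP in the gas phase.

That is the bare figure. What happens once zero-point energy enters? The step then carries a 14.6 kcal/mol barrier in electronic energy with zero-point energy above the separated molecules at ωB97M-V/def2-TZVP//B3LYP-D3(BJ)/def2-SVP in the gas phase. Going from electronic energy to electronic energy with zero-point energy at B3LYP-D3(BJ)/def2-SVP in the gas phase moves the barrier, counted from the separated molecules, by 1.0 kcal/mol: the two values count as about the same.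

The next question concerns enthalpy. The enthalpy of activation is the enthalpy of the saddle point minus the enthalpy of the separated molecules, vibrational and thermal terms included. For this step the calculation finds a 14.0 kcal/mol barrier in enthalpy above the separated molecules at ωB97M-V/def2-TZVP//B3LYP-D3(BJ)/def2-SVP in the gas phase. Going from electronic energy to enthalpy at B3LYP-D3(BJ)/def2-SVP in the gas phase moves the barrier, counted from the separated molecules, by 0.4 kcal/mol: the two values count as about the same.

Free energy leaves two settings open: the treatment of low modes and the standard state. The harmonic figure comes out as a 28.4 kcal/mol barrier in free energy (harmonic, 1 atm) above the separated molecules at ωB97M-V/def2-TZVP//B3LYP-D3(BJ)/def2-SVP in the gas phase. Going from electronic energy to free energy (harmonic, 1 atm) at B3LYP-D3(BJ)/def2-SVP in the gas phase raises the barrier, counted from the separated molecules, by 14.8 kcal/mol.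

Does another treatment of the low modes move that figure? The saddle point carries a 28.4 kcal/mol barrier in free energy (low modes after Grimme, 1 atm) above the separated molecules at ωB97M-V/def2-TZVP//B3LYP-D3(BJ)/def2-SVP in the gas phase. Going from electronic energy to free energy (low modes after Grimme, 1 atm) at B3LYP-D3(BJ)/def2-SVP in the gas phase raises the barrier, counted from the separated molecules, by 14.8 kcal/mol.

And what of the standard state? The harmonic value there is a 26.5 kcal/mol barrier in free energy (harmonic, 1 M) above the separated molecules at ωB97M-V/def2-TZVP//B3LYP-D3(BJ)/def2-SVP in the gas phase. Going from electronic energy to free energy (harmonic, 1 M) at B3LYP-D3(BJ)/def2-SVP in the gas phase raises the barrier, counted from the separated molecules, by 12.9 kcal/mol. Its partner is a 26.5 kcal/mol barrier in free energy (low modes after Grimme, 1 M) above the separated molecules at ωB97M-V/def2-TZVP//B3LYP-D3(BJ)/def2-SVP in the gas phase. Going from electronic energy to free energy (low modes after Grimme, 1 M) at B3LYP-D3(BJ)/def2-SVP in the gas phase raises the barrier, counted from the separated molecules, by 12.9 kcal/mol.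

Where does the step lead once the saddle point is passed? The step has a -54.6 kcal/mol reaction energy in electronic energy between the minima at the two ends of the path at ωB97M-V/def2-TZVP//B3LYP-D3(BJ)/def2-SVP in the gas phase. It also has a -49.1 kcal/mol reaction energy in electronic energy between the minima at the two ends of the path at B3LYP-D3(BJ)/def2-SVP in the gas phase.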